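`COC(=O)C[n:4]1[n:2][cH:7][n:1][n:3]1`

Both reactions start from the same five-membered ring of four nitrogens and one carbon, with a hydrogen on C7 and one group on N4. The (methoxycarbonyl)methyl member is drawn `COC(=O)C[n:4]1[n:2][cH:7][n:1][n:3]1>>COC(=O)C[N-:4][N+:2]#[CH:7].[N:1]#[N:3]`, and the difluoromethyl member `FC(F)[n:4]1[n:2][cH:7][n:1][n:3]1>>FC(F)[N-:4][N+:2]#[CH:7].[N:1]#[N:3]`. In each, the same two ring bonds break, C7-N1 and N4-N3; N1 and N3 leave as dinitrogen, and N4, N2 and C7 remain as an open chain.

What differs is the group on N4, and nothing else. That group sits directly on a reacting atom: N4 loses its bond to N3 in this step. In both members the atom attached to N4 is a carbon. In one member that carbon bears two fluorines and a hydrogen, in the other two hydrogens and the ester group.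

Three things have to be known, and none can be taken on trust. Does the swap touch the barrier at all, and in which direction? Does anything at the transition state differ between the two? And where does each step end?

A barrier needs its terms fixed at the outset. Unless the sentence names something else, read every energy as electronic energy at ωB97M-V/def2-TZVP on geometries from B3LYP-D3(BJ)/def2-SVP in the gas phase and every barrier as measured from the reactant at its lowest located minimum. For this pair, going from the difluoromethyl member to the (methoxycarbonyl)methyl member raises the barrier in electronic energy above the reactant at its lowest located minimum at ωB97M-V/def2-TZVP//B3LYP-D3(BJ)/def2-SVP in the gas phase by 6.7 kcal/mol, from 43.4 kcal/mol to 50.1 kcal/mol.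

Those two transition states have to be looked at one by one, and bond orders and charges are the evidence to hand. By bond order is meant the Wiberg bond order in the IAO basis, by charge the IAO charge, at B3LYP-D3(BJ)/def2-SVP. Where do the two saddle points lie along the path? The transition state is late in both members.

The group stands on N4. The bond to ask about next is N4-N3, and then C7-N1, at the other end of the leaving dinitrogen. How far has each come in one member and in the other, and what does C7 carry? The two members are about the same in the share of its change in bond order that C7-N1 has made, the share of its change in bond order that N4-N3 has made and the charge on C7, all at the transition state.

That leaves the charges on the nitrogens. What sits on N4, the atom carrying the group? The charge on N4 at the transition state of the difluoromethyl member, -0.25 e, is more negative than that at the transition state of the (methoxycarbonyl)methyl member, -0.20 e. What sits on N3, the atom it is parting from? The charge on N3 at the transition state of the difluoromethyl member, -0.01 e, is more positive than that at the transition state of the (methoxycarbonyl)methyl member, -0.04 e. And N1, the other leaving atom? The two saddle points show -0.02 e on N1 at the transition state of the difluoromethyl member and -0.04 e on N1 at the transition state of the (methoxycarbonyl)methyl member.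

Where does each step end, once dinitrogen and the open chain are apart? The reaction energy in electronic energy between the separate, relaxed molecules of the two sides at ωB97M-V/def2-TZVP//B3LYP-D3(BJ)/def2-SVP in the gas phase for the (methoxycarbonyl)methyl member, 23.9 kcal/mol, is higher than that for the difluoromethyl member, 16.3 kcal/mol.

One last question concerns the method: what do the two barriers look like at the level of the geometries themselves? The barrier in electronic energy above the reactant at its lowest located minimum at B3LYP-D3(BJ)/def2-SVP in the gas phase for the (methoxycarbonyl)methyl member, 43.6 kcal/mol, is higher than that for the difluoromethyl member, 37.8 kcal/mol.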